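`C[CH:3]=[O:4].C[CH:9]=[O:6]`

Two molecules of `CC=O` are the only reactants, and what surrounds the reacting atoms can be read straight from the drawing. Each carbonyl carbon, C3 in one partner and C9 in the other, bears a methyl group and a hydrogen; each carbonyl oxygen, O4 and O6, is bonded to its carbon alone. In the product `C[C@H:3]1[O:6][C@@H:9](C)[O:4]1` the four labelled atoms make up a ring of four members in which carbon and oxygen alternate. C3-O6 forms and O4-C9 forms. C3-O4 drops to a single bond, and C9-O6 drops to a single bond. The whole change is written `C[CH:3]=[O:4].C[CH:9]=[O:6]>>C[C@@H:3]1[O:4][C@H:9](C)[O:6]1`.

What would one expect from these structures alone? The forecaster reasoned that a thermal union of two double bonds into a four-membered ring should avoid a symmetric saddle point. It reasoned that an oxygen lone pair would push onto the other partner's carbonyl carbon, and that the ring would close only afterwards by collapse of a charge-separated arrangement. The forecaster held that the two new bonds are equivalent in identical partners, and it guessed C3-O6 as the bond to go first. Two staggered bond formations should, the forecaster argued, give a path in two stages through one transition state. The forecaster thought that trading two pi bonds for two single bonds in a small ring should leave the product above the reactants, so the transition state was expected to be late. The forecaster judged that the gas phase would offer no help to separated charge, so the barrier was expected to be large.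

Following the path needs two conventions. For the energies, barriers are counted from the complex of the two partners; unless something else is named they are given in electronic energy, in the gas phase, at B3LYP-D3(BJ)/def2-SVP. For the bonds, the bond orders are of Wiberg's kind, in the IAO basis.

The place to begin is the reactant end, with attention on the two carbon-oxygen contacts across the ring: 4% into the stretch of the path in which the bonds change, the electronic energy at B3LYP-D3(BJ)/def2-SVP in the gas phase stands at 18.3 kcal/mol above the complex of the two partners; C3-O6 is 2.25 Å long (bond order 0.05), O4-C9 is 2.25 Å long (0.05). What remains to be looked at is the same pair of contacts at the product end: 99% into that stretch the energy stands at 15.2 kcal/mol; C3-O6 is 1.51 Å long (bond order 0.88), O4-C9 is 1.51 Å long (0.88).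

Do the two contacts change one after the other? On the sequence, the blind forecast that C3-O6 would change before O4-C9 along the path does not hold: along the path C3-O6 and O4-C9 change together. On the form of the path, the forecast that the path would run in two stages does not hold: the path has a single stage.

Where does the transition state lie? By the calculation, the transition state comes at 54% of the stretch of the path in which the bonds change. On its position, the blind forecast that the transition state would be late does not hold: judged by how far the bond changes have come, the transition state is central.

How high is the top of the path? The calculation gives a 44.3 kcal/mol barrier in electronic energy above the complex of the two partners at B3LYP-D3(BJ)/def2-SVP in the gas phase. On the same geometries, the second treatment gives a 41.0 kcal/mol barrier in electronic energy above the complex of the two partners at ωB97M-V/def2-TZVP//B3LYP-D3(BJ)/def2-SVP in the gas phase. On the height, the blind forecast of 42.0 kcal/mol for the barrier in electronic energy above the complex of the two partners at B3LYP-D3(BJ)/def2-SVP in the gas phase came out 2.3 kcal/mol too low.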